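As drawn, the ketene `O=[C:1]=[CH:3]F` carries its oxygen on C1 and a fluorine and a hydrogen on C3; C1 stands between the oxygen and C3, joined to each by a double bond. The other molecule, `C1[CH:2]=[CH:4]1`, is a three-membered ring in which C2 and C4 share the double bond and are bridged by one methylene group. In the product `O=[C:1]1[C@H:3](F)[C@H:4]2C[C@@H:2]12` a four-membered ring bearing the carbonyl group is fused to the three-membered ring, which is kept. Two bonds form, C1-C2 and C3-C4. C3-C1 drops to a single bond, and C2-C4 drops to a single bond.

From these structures alone a forecaster tried to say how the step would run. The forecaster reasoned that C1 would be the electrophilic site, since it lies between two cumulated double bonds next to the oxygen. It reasoned that the alkene would therefore attack there, and that C3 would bond only once an enolate-like fragment swung round to close the ring. The fluorine was expected to sharpen this polarisation and to delay C3-C4 further. The forecaster pictured a single saddle point that would be central in overall progress, and it expected a flat stretch beyond it, so that the path would run in two stages. For the height of the climb the forecaster argued that the cyclic alkene would be very reactive and would need only a small distortion, so that the barrier should be on the low side for a ketene cycloaddition.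

Two conventions come before the computed path: bond orders are Wiberg bond orders in the IAO basis and charges are IAO charges, and unless something else is named, an energy here is an electronic energy at B3LYP-D3(BJ)/def2-SVP in the gas phase, and a barrier is counted from the complex of the two partners.

What there is to look at on the top of the profile is the pair of forming bonds, their lengths and their bond orders: at 23% of the stretch of the path in which the bonds change the electronic energy at B3LYP-D3(BJ)/def2-SVP in the gas phase is 8.6 kcal/mol above the complex of the two partners, with C3-C4 at 2.64 Å (bond order 0.17), C1-C2 at 1.97 Å (0.37). This is the saddle point itself, and the climb comes out as a barrier in electronic energy above the complex of the two partners at B3LYP-D3(BJ)/def2-SVP in the gas phase that comes to 8.6 kcal/mol. A single-point energy on the same geometry yields a barrier in electronic energy above the complex of the two partners at ωB97M-V/def2-TZVP//B3LYP-D3(BJ)/def2-SVP in the gas phase that comes to 11.7 kcal/mol. On the height, the blind forecast of 13.0 kcal/mol for the barrier in electronic energy above the complex of the two partners at B3LYP-D3(BJ)/def2-SVP in the gas phase lies 4.4 kcal/mol over the calculated value. The blind forecast that the transition state would be central does not hold: judged by how far the bond changes have come, the transition state is early.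

Past the saddle point the thing to watch is the ring closure between the fluorine-bearing carbon and the second alkene carbon. Further toward the product end, at 75% of the stretch of the path in which the bonds change the electronic energy at B3LYP-D3(BJ)/def2-SVP in the gas phase is 17.2 kcal/mol below the complex of the two partners, with C3-C4 at 2.11 Å (bond order 0.69), C1-C2 at 1.51 Å (0.94). How the two new bonds are spaced along the whole stretch is a separate question, which the computed bond orders settle. As to the sequence, the blind forecast that C1-C2 would change before C3-C4 along the path holds: along the path C3-C4 lags behind C1-C2. Regarding the shape of the path, the forecast that the path would run in two stages does not hold: along the path the bonds change in one stage.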